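At the reactant end of the path no bond has started to change, and every atom that matters here still sits in one molecule, `C[C@H:3]1[CH:1]=[C:2](F)[CH2:7][O:9][C:6]1=O`. The step as drawn: `C[C@H:3]1[CH:1]=[C:2](F)[CH2:7][O:9][C:6]1=O>>C/[CH:3]=[CH:1]/[C:2](F)=[CH2:7].O=[C:6]=[O:9]`. The step drawn here, read from left to right, is a retro-hetero-Diels-Alder loss of carbon dioxide from a 3,6-dihydro-2-pyranone to a diene.

Note to self: walk round the reactant. It is a six-membered ring of five carbons and one oxygen. Going round, C3 is joined to C1, C1 to C2, C2 to C7, C7 to O9, O9 to C6, and C6 back to C3. C1 and C2 carry the ring's double bond. C6 is the carbonyl carbon: besides O9 it holds one oxygen outside the ring, and the two oxygens make up the ester group.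

Now what sits on these atoms. C3 bears a methyl group and one hydrogen, and it is the one stereocentre drawn; its ring neighbours are the carbonyl carbon C6 and the alkene carbon C1. C1 bears one hydrogen. C2 bears the fluorine and no hydrogen. C7 is a methylene, flanked by the fluorine-bearing C2 and by O9. C6 bears no hydrogen.

Then the other side of the arrow, which holds two molecules: the diene `[CH2:7]=[C:2](F)/[CH:1]=[CH:3]/C` and carbon dioxide `O=[C:6]=[O:9]`. Two bonds break, both in the ring. C3-C6 breaks. C7-O9 breaks. No bond forms between atoms that were apart in the reactant; the other changes all lie along links already there. C3-C1 rises to a double bond. C2-C7 rises to a double bond. C1-C2 drops to a single bond. O9-C6 rises to a double bond.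

Bookkeeping for the fragments: C6 departs with both of its oxygens, and that unit is the carbon dioxide. The remaining four ring atoms stay as the chain C3, C1, C2, C7. In that chain the methyl group stands on the end carbon C3, the fluorine stands on the inner carbon C2, and C7 is the methylene end. The double bond between C3 and C1 is drawn trans, with the methyl group opposite C2. C3 keeps its methyl group and its hydrogen but is no stereocentre on the product side.

Energies are electronic, at B3LYP-D3(BJ)/def2-SVP in the gas phase, counted from the minimum at the reactant end of the path; how far a bond has come means the share made of its change in Wiberg bond order between the path's two ends. The barrier comes to 40.9 kcal/mol, the reaction energy to -5.2 kcal/mol. The saddle point has C3-C6 at 1.80 Å (bond order 0.59) and C7-O9 at 2.11 Å (bond order 0.33). At the saddle point the two breaking bonds have come 52% of their way on the mean; its class, 409 steps computed alike, has a median of 53%, with eight of ten from 50% to 56%: this step lies inside that span. Up to a reaction energy of -0.4 kcal/mol, their median, these steps make up the half with the lower reaction energies, with saddle points at a median of 53%; the other half at 54%: within a point of each other: in this class the two halves do not part; this step is of the half with the lower reaction energies. Its class beside two others computed alike, in the order of their median reaction energies; each gives that median and the median of how far the bonds have come at the saddle points: 123 steps of the kind a 1,3-dipolar cycloaddition of an azomethine ylide to an alkyne: -67.2 kcal/mol, 21%; 657 steps of the kind a 1,3-dipolar cycloaddition of a diazo compound to an alkene: -23.3 kcal/mol, 34%; this step's own class, 409 steps: -0.4 kcal/mol, 53%. Over the steps of this step's class the bond in C3-C6's place is the further along at the saddle point in 0 of every 100, the one in C7-O9's place in 100; in 0 the two are level or no call can be made; in this step C7-O9 is the further along. In this step's class the bonds have come within 3 points of the class's median in eight of ten or more of the steps: so much to allow for on a next step of the class. At the more reliable ωB97M-V/def2-TZVP the median reaction energy for the 1,3-dipolar cycloaddition of a diazo compound to an alkene would be about -31 kcal/mol in place of -23.3 kcal/mol.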